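`C[Si](C)(C)C[C:3]1=[CH:5][C@H:6](C)[O:1]1>>C[Si](C)(C)C[C:3](/[CH:5]=[CH:6]/C)=[O:1]`

`C[C@H:6]1[CH:5]=[C:3](c2c(F)c(F)c(F)c(F)c2F)[O:1]1>>C/[CH:6]=[CH:5]/[C:3](c1c(F)c(F)c(F)c(F)c1F)=[O:1]`

The two reactions shown share their class: either one, taken from left to right as drawn, is a four-electron ring opening of a 2H-oxete.

The single change between the two structures is the group on C3: the (trimethylsilyl)methyl member has a (trimethylsilyl)methyl group there, the pentafluorophenyl member a pentafluorophenyl ring. The rest of this note goes for both.

Left-hand side of each: an oxete, a four-membered ring of one oxygen and three carbons, with a methyl group on its saturated carbon. By label the ring atoms are O1, C3, C5 and C6; C3 and C5 share a double bond, and C6 bears the methyl group. Right-hand side of each: an open-chain ketone, with a carbon-carbon double bond next to the carbonyl carbon, drawn trans.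

Reading across the arrow: O1-C6 breaks, and the ring is gone with it. O1-C3 rises to a double bond, C5-C6 rises to a double bond, and C3-C5 drops to a single bond. No new pair of atoms is bonded on the right-hand side.

The changed group sits directly on C3 on both sides, and C3 is an atom whose bonds change: on the left it is the ring carbon bound to O1, on the right the carbonyl carbon. In the (trimethylsilyl)methyl member the atom on C3 is a methylene carbon, with silicon one atom beyond it. In the pentafluorophenyl member the atom on C3 is a ring carbon, with the five fluorines on the ring carbons beyond it.

The structures of reactants and products were optimised once, at B3LYP-D3(BJ)/def2-SVP, and their harmonic frequencies come from that level too; the level B3LYP-D3(BJ)/def2-SVP and the gas phase are common to the four reaction energies; lower means more negative or less positive, and a lower member is named only where the two differ by more than 1.0 kcal/mol; for both members the reaction energy is taken between the reactant and the product, each at its lowest located minimum, right-hand side less left-hand side; the conditions behind a free energy are an ideal gas at 1 atm for each molecule, and 298.15 K.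

Taken in electronic energy, the reaction energy is -28.2 kcal/mol in the (trimethylsilyl)methyl member's case and -24.8 kcal/mol in the pentafluorophenyl member's, so that the (trimethylsilyl)methyl member lies 3.4 kcal/mol lower.

The reaction energies in free energy are -29.3 kcal/mol (the (trimethylsilyl)methyl member) and -26.1 kcal/mol (the pentafluorophenyl member): the (trimethylsilyl)methyl member is lower in reaction energy by 3.2 kcal/mol.

The difference, the pentafluorophenyl member's reaction energy less the (trimethylsilyl)methyl member's, is itself a reaction energy: that of a formal exchange, the pentafluorophenyl member's reaction run forwards and the (trimethylsilyl)methyl member's run backwards.

From electronic energy to free energy, -1.1 kcal/mol is the shift of the (trimethylsilyl)methyl member's reaction energy and -1.3 kcal/mol that of the pentafluorophenyl member's; the difference was +3.4 kcal/mol and becomes +3.2 kcal/mol: a change of 0.2 kcal/mol.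

From 264 reactions of this class 368 pairs were formed and counted: the median sizes are 1.4 kcal/mol for the shift of a reaction energy and 0.4 kcal/mol for the change of a difference; in eight pairs out of ten the change stays at 0.7 kcal/mol or less; a lower member is named in electronic energy in 303 pairs; in free energy that member stays lower in 290, gives way in none, and the call is too close in 13; this pair was itself counted.

On a further pair from this class, take the difference as it stands in electronic energy and use that value in free energy: eight pairs out of ten stay within 0.7 kcal/mol; the ranking is kept in 290 of 303 ranked pairs; one reaction energy alone shifts by 1.4 kcal/mol in the median, at least double the 0.4 kcal/mol of a difference; what is measured is the change of the kind of energy, not the error of the harmonic treatment.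

In this pair the difference changes by 0.2 kcal/mol, within the rule's 0.7 kcal/mol; the ranking is the same both times: the (trimethylsilyl)methyl member lies lower in electronic energy and in free energy.

How often such an estimate holds was counted on some computed cases of the class; for further cases it may hold less often.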